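`C/[N+:9]([CH2-:8])=[CH:4]/C#N.CO/[CH:1]=[CH:5]/C`

Which bonds must be made among C4, C5, C8 and C1, and which must be broken? You read that from the reaction as drawn: `C/[N+:9]([CH2-:8])=[CH:4]/C#N.CO/[CH:1]=[CH:5]/C>>CO[C@@H:1]1[CH2:8][N:9](C)[C@H:4](C#N)[C@H:5]1C`. As drawn, from left to right, this step is a 1,3-dipolar cycloaddition of an azomethine ylide to an alkene. What stands on the left? The ylide has N9 with a methyl group and the formal positive charge, C8 as a methylene end with the formal negative charge, and C4, double-bonded to N9, with the cyano group and one hydrogen. The alkene has its double bond between C1 and C5; C1 carries a methoxy group and C5 a methyl group. Now the bonds. C4-C5 forms, joining the cyano-bearing carbon to the methyl-bearing one. C8-C1 is the other new bond, joining the methylene end to the methoxy-bearing carbon. C5-C1 drops to a single bond. And what breaks? As drawn, no bond breaks. What do you get on the right? A five-membered ring of C1, C8, N9, C4 and C5, with C1, C4 and C5 drawn as stereocentres. The double bond at N9 is drawn single there, and neither N9 nor C8 carries a formal charge. The geometries are those optimised in the gas phase, and a solvent model enters by single-point energies on them; as its zero a barrier has the separated molecules; the level is B3LYP-D3(BJ)/def2-SVP throughout, and the kind of energy is electronic. This step has a barrier of 4.7 kcal/mol in the gas phase and one of 6.7 kcal/mol in a conductor-like polarizable continuum model of toluene, and the shift is +2.0 kcal/mol. Taking the 112 counted steps of the class together, the shifts centre on a median of +1.3 kcal/mol, with eight of ten inside +1.0 kcal/mol to +1.9 kcal/mol; this step belongs to those counted and lies above that span. Where a further step of this class comes in, the barrier in the gas phase plus 1.3 kcal/mol serves as the estimate of the one in the conductor-like model of toluene, in most cases within 0.6 kcal/mol, the span's greatest distance from the median; such a margin leaves the continuum model's own error aside. This step's barrier by the rule is 4.7 kcal/mol plus 1.3 kcal/mol, which is 6.0 kcal/mol, beside 6.7 kcal/mol computed in the conductor-like model of toluene; the gap, 0.7 kcal/mol, lies outside the margin; had nothing been added, 2.0 kcal/mol would lie between the two.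

How often such an estimate holds was counted on some computed cases of the class; for further cases it may hold less often.

The path computed for this step runs through the endo saddle point. Endo and exo go by the alkene's methyl group here, and not by its ether group.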